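The groups next to the metal come first, and the step in question is `[CoH:5]<-1(<-[CH2:4]=[CH:1]1C[C@H](C[C@H]1C(=CC[C@H]2C(CCC[C@]12C)(C)C)C)O)(<-[C-]#[O+])(<-[P:6](c1ccccc1)(c1ccccc1)c1ccccc1)<-[C-:3]#[O+]>>[Co:5]([CH2:4][CH2:1]C[C@@H](O)C[C@H]1C(=CC[C@H]2C(C)(C)CCC[C@@]21C)C)(<-[P:6](c1ccccc1)(c1ccccc1)c1ccccc1)(<-[C-]#[O+])<-[C-:3]#[O+]`. In the starting complex Co5 bears triphenylphosphine and two carbon monoxide ligands. Co5 also carries H5 and the side-on alkene C1-C4, and C1 bears a chain with a hydroxyl group that ends on a fused bicyclic ring system. That ring system holds an alkene of its own, which bears a methyl group and appears unchanged in the end drawing. On Co5, P6 starts beside H5, and the alkene starts turned across the bond from Co5 to H5 and must line up on the way. What happens here is a hydride shift from cobalt to the inner carbon of a bound alkene. C1-H5 forms while Co5-H5 and Co5-C1 turn into an agostic contact. The neural network potential OrbMol v2 gave the energies and structures; OrbMol v2 aims to copy ωB97M-V/def2-TZVPD; a small network trained at this level on similar steps corrected energies and geometries alike. All three points were computed with paired spins, as a singlet, and one arrangement of the ligands was computed. The end drawing has Co5 on C4 and the former H5 on C1, with the phosphine and both carbon monoxide ligands still in place.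

The forecaster saw the structures, the type of step, the method and a remark on the start, but no number. The forecaster began from a crowded hydride and judged that the electron-poor alkyl left behind only partly repaid the lost alkene hold at C1 and the lost Co5-H5 bond through the new C1-H5 and Co5-C4 bonds. The forecaster reasoned that turning the alkene cost much of the back-donation it received from the metal, and that the phosphine and the chain on C1 hindered that turn, which argued for a moderate barrier rather than a tiny one. Against this stood the intrinsic ease of hydride migration on cobalt, with the electron-rich phosphine-bearing metal keeping the hydride mobile. The forecaster took cobalt on the unsubstituted C4 and hydrogen on the substituted C1 as the sterically favoured direction, allowing a little strain for delivery to the more hindered carbon. The product was then expected to relieve crowding and regain some stabilisation through a beta agostic contact or through the chain and its hydroxyl reaching the empty site, which made the step mildly downhill. For the saddle point the forecaster pictured a fairly early to central hydride bridge over three centres, with Co5-H5 stretched only a little and C1-H5 still long.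

How high does the step climb? Barriers are counted from the first minimum, in gas-phase electronic energy. The calculation places a saddle point 7.8 kcal/mol above the start. The barrier comes from one starting conformer. The guess of 12.0 kcal/mol for the barrier lay 4.2 kcal/mol too high. Where does the end lie? Counted from the start, the final form is 1.6 kcal/mol higher, which leaves an activation barrier of 6.2 kcal/mol for the way back. On end minus start the forecaster offered -4.0 kcal/mol, which is 5.6 kcal/mol too low. Electronic energies hold no zero-point energy, while a hydrogen moves in this step. At the end H5 and C1 are held by Co5 in an agostic contact that is not drawn.

How far has the hydrogen travelled at the transition state? At the saddle point C1-H5 is 1.63 Å, at the end 1.18 Å. On C1-H5 at the transition state the forecaster gave 1.65 Å, which is 0.02 Å too long. Co5-H5 passes from 1.47 Å through 1.50 Å at the saddle point to 1.73 Å. The guess of 1.54 Å for Co5-H5 at the saddle came out 0.04 Å too long. The angle Co5-H5-C1 measures 86° at the saddle. What happens to the other bonds around cobalt? At the transition state Co5-C1 reads 2.13 Å; it is 2.12 Å at the start and 2.21 Å at the end. C1-C4 runs from 1.39 Å through 1.41 Å in the transition state to 1.49 Å, and at the transition state Co5-C4 is 2.07 Å, at the end 1.96 Å. At the start Co5-P6 is 2.18 Å, at the saddle point 2.22 Å, at the end 2.25 Å. At the start Co5-C3 is 1.80 Å, at the saddle point 1.76 Å, at the end 1.74 Å. The earlier and later steps of the cycle were left out. The calculation did not choose which carbon ends on cobalt; the drawing set it.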